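I start with the groups on the reacting atoms, which can be read straight off the drawing: `CC(=O)[N-:9]/[N+:1](C)=[N:7]/C.C/[CH:3]=[CH:6]/CC#N>>CC(=O)[N:9]1[N:1](C)[N:7](C)[C@H:6](CC#N)[C@H:3]1C`. As drawn, from left to right, this step is a 1,3-dipolar cycloaddition of an azimine to an alkene.

The left-hand molecule, `C/[N:7]=[N+:1](\C)[N-:9]C(C)=O`, is a chain of three nitrogens. N9 at one end carries an acetyl group and the formal negative charge. N1 in the middle carries a methyl group and the formal positive charge. N7 at the other end carries a methyl group and is double-bonded to N1. The partner, `C/[CH:3]=[CH:6]/CC#N`, is a trans alkene: C3 bears a methyl group, and C6 bears a methylene that holds the cyano group. Two bonds form: N7-C6 joins the nitrogen end that has the methyl group to the carbon that has the cyano-bearing methylene, and N9-C3 joins the nitrogen end that has the acetyl group to the carbon that has the methyl group. N7-N1 drops to a single bond, and C6-C3 drops to a single bond. What is new in the product, `CC(=O)[N:9]1[C@H:3](C)[C@@H:6](CC#N)[N:7](C)[N:1]1C`, is a five-membered ring of three nitrogens and two carbons, with no formal charges left; C3 and C6 are now stereocentres, each bonded to a ring nitrogen.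

The two barriers are taken from the separated molecules; one level serves throughout, B3LYP-D3(BJ)/def2-SVP in the gas phase, for geometries and harmonic frequencies too; in this class two molecules meet at the saddle point. To the electronic barrier is added the change in zero-point energy, the energy that a molecule's vibrations keep even at absolute zero. A correction of +1.8 kcal/mol leads from this step's barrier of 4.8 kcal/mol in electronic energy to 6.6 kcal/mol with zero-point energy. 198 steps of the class are counted: their median correction is +1.6 kcal/mol, and four of five run from +1.2 kcal/mol to +2.0 kcal/mol; this step's correction lies inside that range. With 1.6 kcal/mol added, the electronic barrier met the barrier with zero-point energy within 0.4 kcal/mol in at least four of five counted steps; the same serves for a further step of the class. The rule's answer for this step is 6.4 kcal/mol, the calculated barrier 6.6 kcal/mol; they part by 0.2 kcal/mol: inside the margin.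

How often such an estimate holds was counted on some computed cases of the class; for further cases it may hold less often.

B3LYP-D3(BJ)/def2-SVP puts this step's electronic barrier too low: on the same geometries ωB97M-V/def2-TZVP gives 12.4 kcal/mol.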